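The forecaster thought of `Br[C:8]([CH:7]=[CH2:4])=[CH2:3].FC(F)[CH:2]=[O:1]>>FC(F)[C@@H:2]1[CH2:4][CH:7]=[C:8](Br)[CH2:3][O:1]1` as a meeting in which the carbonyl group of the aldehyde would act as the two-atom partner and the bromodiene would supply a four-carbon fragment. The step drawn here, read from left to right, is a hetero-Diels-Alder reaction of a diene with a heterodienophile. Partner A is `[CH2:4]=[CH:7][C:8](=[CH2:3])Br`, which bears C3, C4, C7 and C8, and partner B is `[O:1]=[CH:2]C(F)F`, which bears O1 and C2.

What can be read off before anything is computed? C8 carries the bromine, C2 carries the difluoromethyl group, and C3 and C4 are the two ends of the diene. Two bonds form, C4-C2 and C3-O1, and they close a six-membered ring that holds O1. In the drawn product C7-C8 rises to a double bond, while C4-C7, C8-C3 and C2-O1 each drop to a single bond.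

What, then, has to be known? The first question is how the two closures would compare at the saddle point. The forecaster pictured one unequal motion closing the ring. The forecaster reasoned that the carbonyl carbon would carry the larger coefficient in the empty orbital. C4-C2 should therefore be the more advanced bond at the transition state, and C3-O1 should trail it and remain long.

Where along the path would that put the saddle point? The forecaster judged that the ring would be only partly closed and the carbonyl only partly pyramidalized. It concluded that the transition state would sit in the central region. And how high would the climb be? The forecaster reasoned that the barrier would carry the full entropic price of bringing two molecules together with no catalyst present.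

Now the tests, one at a time. Does a single saddle point join the two sides? The path runs in one stage, and the saddle point has a single imaginary frequency of 527i cm-1.

Next come the distances. The carbon-carbon bond has two reference points, C4-C2 at 1.53 Å at the product end of the path and C4-C2 at 2.03 Å at the transition state. The forecast of 2.10 Å for C4-C2 is 0.07 Å longer than the calculated value and counts as a hit. What of the carbon-oxygen bond? Its two reference points are C3-O1 at 1.41 Å at the product end of the path and C3-O1 at 2.08 Å at the transition state. The forecast of 2.40 Å for C3-O1 is 0.32 Å longer than the calculated value.

Distances alone leave open how much bonding each contact carries. Bond orders are Wiberg bond orders in the IAO basis and charges are IAO charges, at B3LYP-D3(BJ)/def2-SVP. The saddle point holds a C4-C2 bond order of 0.46 at the transition state and a C3-O1 bond order of 0.33. How is the motion itself shared out? C4-C2 makes up 64% of the stretching of the two forming bonds in the imaginary mode, and C3-O1 makes up 36% of the stretching of the two forming bonds in the imaginary mode. And the bonds of the starting molecules? The four-carbon chain shows a C7-C8 bond order of 1.38 at the transition state, a C4-C7 bond order of 1.41 and a C8-C3 bond order of 1.49. The carbonyl group shows a C2-O1 bond order of 1.47. What share of the full path do the new bonds cover? C4-C2 has made 46% of its change in bond order, and C3-O1 has made 34% of its change in bond order. The two forming bonds have made 40% of their change in bond order on average. The blind forecast that the transition state would be central does not hold: the transition state is early.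

Where does the charge go? The carbonyl oxygen carries a charge of -0.34 e on O1 at the reactant end of the path and a charge of -0.43 e on O1 at the transition state. The diene end that meets it carries a charge of -0.28 e on C3 at the reactant end of the path and a charge of -0.14 e on C3 at the transition state. Which pair of frontier orbitals lies closer in energy? The gap from the HOMO of partner A to the LUMO of partner B at B3LYP-D3(BJ)/def2-SVP, 4.8 eV, is smaller than the gap from the HOMO of partner B to the LUMO of partner A at B3LYP-D3(BJ)/def2-SVP, 6.6 eV.

That leaves the energy, and a sceptic asks for its terms. What follows is free energy (low modes after Grimme, 1 atm) at ωB97M-V/def2-TZVP on geometries from B3LYP-D3(BJ)/def2-SVP in the gas phase, with each barrier counted from the separated molecules, wherever nothing else is named. What does the whole step yield? The two sides stand apart by a reaction energy that comes to -14.8 kcal/mol in free energy (low modes after Grimme, 1 atm) between the separate, relaxed molecules of the two sides at ωB97M-V/def2-TZVP//B3LYP-D3(BJ)/def2-SVP in the gas phase. Does a surrounding medium matter for the climb? Going from the gas phase to the SMD (solvation model based on density) continuum model of acetonitrile at B3LYP-D3(BJ)/def2-SVP, in electronic energy, moves the barrier, counted from the separated molecules, by 1.0 kcal/mol: the two values count as about the same. How high is the climb itself, and how much hangs on the method? Keeping the structures of the saddle point and of the minima on both sides as B3LYP-D3(BJ)/def2-SVP gave them, the barrier in free energy (low modes after Grimme, 1 atm) above the separated molecules in the gas phase is 30.7 kcal/mol at B3LYP-D3(BJ)/def2-SVP, 29.7 kcal/mol at B3LYP-D3(BJ)/6-31G(d), 36.4 kcal/mol at M06-2X/def2-TZVP, 28.8 kcal/mol at PBE0-D3(BJ)/def2-SVP and 36.7 kcal/mol at ωB97M-V/def2-TZVP. The blind forecast of 29.0 kcal/mol for the barrier in free energy (low modes after Grimme, 1 atm) above the separated molecules at ωB97M-V/def2-TZVP//B3LYP-D3(BJ)/def2-SVP in the gas phase lies 7.7 kcal/mol under the calculated value.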